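`COc1cccc([C:3](=[CH2:9])[N-:2][N+:8]#[C:5]C)c1`

Which bonds have to be made and broken here? Keep your eye on C5, C9, C3, N2 and N8 as you read the reaction from left to right: `COc1cccc([C:3](=[CH2:9])[N-:2][N+:8]#[C:5]C)c1>>COc1cccc([C:3]2=[N:2][N:8]=[C:5](C)[CH2:9]2)c1`. The step drawn here, read from left to right, is a 1,5-electrocyclisation of an N-vinyl nitrile imine.

What is the reactant, then? Start with C3. It carries a phenyl ring with a methoxy group meta to C3, it is double-bonded to C9, and it is single-bonded to N2. C9 is a terminal methylene carbon with two hydrogens. N2 bears a formal negative charge. It is joined to N8, which bears a formal positive charge, and N8 is triple-bonded to C5. C5 carries a methyl group. So you have an open chain of five atoms, C9, C3, N2, N8 and C5, with the methylene carbon at one end and the methyl-bearing carbon at the other.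

Which bond is new? C5-C9 forms, and it joins the two ends of that chain, so a ring closes. What happens to the bonds already in the chain? In the same step, C3-C9 drops to a single bond, N2-C3 rises to a double bond, and C5-N8 goes from a triple bond to a double bond. Is any bond broken outright? No: as drawn, each of these three stays in place with a new order. The product, `COc1cccc([C:3]2=[N:2][N:8]=[C:5](C)[CH2:9]2)c1`, is a neutral five-membered ring with two adjacent nitrogens, and its new ring methylene, C9, stands between C3, which bears the aryl ring, and C5, which bears the methyl group.

Barriers from the reactant at its lowest located minimum, in electronic energy, in the gas phase, on geometries optimised at B3LYP-D3(BJ)/def2-SVP. 17.5 kcal/mol at M06-2X/def2-TZVP, 13.6 kcal/mol at ωB97M-V/def2-TZVP: this step's barrier moves by -3.9 kcal/mol between the two. Over 100 steps of the class, computed alike, that change has a median of -4.1 kcal/mol; its middle eight tenths run from -5.1 kcal/mol to -3.7 kcal/mol: this step lies inside that span. The barrier at M06-2X/def2-TZVP with the class's median added came within 1.0 kcal/mol of the barrier at ωB97M-V/def2-TZVP in eight of ten or more of these steps: allow for as much on a next step of the class. For this step too the sum came within the allowance: 13.4 kcal/mol, 0.2 kcal/mol from its barrier at ωB97M-V/def2-TZVP; without the median added the miss is 3.9 kcal/mol; this step is itself among the 100 steps counted.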